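Question: what does the step `[H]/[N:9]=[N:1]/[N:2](O)[CH3:7]>>O/[N:2]=[N:1]/[NH:9][CH3:7]` cost, and what does its transition state look like?

The forecaster could see the two structures and the bonds that change. It could see no number of the calculation, neither an energy nor a length. In the reactant, C7 is a methyl carbon bonded to N2, and N2 also carries the hydroxyl group and N1. N1 is joined to N9 by a double bond, and N9 bears one hydrogen. In the product, C7 is bonded to N9, the hydroxyl group is still on N2, and the drawn double bond joins N2 and N1. N1 stands between N2 and N9 on both sides, so the methyl group has to travel from one end of a chain of three nitrogens to the other. C7-N9 forms and C7-N2 breaks in the same step, while N2-N1 rises to a double bond and N1-N9 drops to a single bond.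

The forecaster pictured the step as a shift of the methyl group across this chain. It assumed that the methyl group would move in a single step and that the pi system would shift by one position to follow it. It reasoned that the carbon must pass through a bridged arrangement above the middle of the chain, partly bonded to both end nitrogens. It argued that the single orbital of the migrating carbon could not overlap well with both ends at once. It thought that the nitrogen lone pairs and the hydroxyl group would stabilise the methyl in the bridge only in a small way. It concluded that the bridged arrangement should set the height of the barrier.

The forecaster judged the two sides to be close in energy. It inferred that the saddle point should therefore be nearly symmetric, with C7 roughly equidistant from N2 and N9. Both distances should be stretched, and C7-N2 should stay slightly shorter than C7-N9. The forecaster concluded that the position should be central.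

Now the calculation, beginning with the energy of the step. For the energies, barriers are counted from the minimum at the reactant end of the path; unless something else is named they are given in electronic energy, in the gas phase, at M06-2X/def2-TZVP//B3LYP-D3(BJ)/def2-SVP. With the saddle point and the minima on both sides kept as optimised at B3LYP-D3(BJ)/def2-SVP, the barrier in electronic energy above the minimum at the reactant end of the path in the gas phase comes to 59.4 kcal/mol at B3LYP-D3(BJ)/def2-SVP, 64.4 kcal/mol at ωB97M-V/def2-TZVP and 66.9 kcal/mol at M06-2X/def2-TZVP. The blind forecast of 50.0 kcal/mol for the barrier in electronic energy above the minimum at the reactant end of the path at M06-2X/def2-TZVP//B3LYP-D3(BJ)/def2-SVP in the gas phase was 16.9 kcal/mol too low. For the step as a whole, the calculation arrives at a reaction energy in electronic energy between the minima at the two ends of the path at M06-2X/def2-TZVP//B3LYP-D3(BJ)/def2-SVP in the gas phase that comes to -11.4 kcal/mol. At this level, the step is more downhill than the forecaster expected when it judged the two sides to be close in energy.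

Next comes the geometry, where the reacting atoms form a ring of four atoms. The breaking bond comes in with C7-N2 at 1.45 Å at the reactant end of the path. It then reaches C7-N2 at 2.17 Å at the transition state. The forecast of 2.05 Å for C7-N2 was 0.12 Å too short, which counts as a hit. The forming bond stands at C7-N9 at 2.18 Å. The forecast of 2.10 Å for C7-N9 was 0.08 Å too short, which counts as a hit. The finished bond has C7-N9 at 1.45 Å at the product end of the path. Set side by side, C7-N9 at the transition state, 2.18 Å, and C7-N2, 2.17 Å, are about the same. The optimised structure carries a single imaginary frequency of 552i cm-1. Of the stretching of the two forming and breaking bonds in the imaginary mode, C7-N9 makes up 68%.

The next question is how far the bonds have come, and that needs a definition. Here, by bond order is meant the Wiberg bond order in the IAO basis, by charge the IAO charge, at B3LYP-D3(BJ)/def2-SVP. The two contacts of the methyl carbon show a bond order of 0.43 for C7-N9 at the transition state and a bond order of 0.39 for C7-N2. The nitrogen chain shows a bond order of 1.50 for N2-N1 and a bond order of 1.50 for N1-N9. The charges of three atoms can be read in pairs. The methyl carbon has C7 with a charge of -0.30 e at the reactant end of the path and C7 with a charge of -0.34 e at the transition state. The nitrogen that releases it has N2 with a charge of 0.08 e at the reactant end of the path and N2 with a charge of -0.02 e at the transition state. The nitrogen that receives it has N9 with a charge of -0.38 e at the reactant end of the path and N9 with a charge of -0.33 e at the transition state.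

C7-N9 stands at 42% of its change in bond order, and C7-N2 stands at 61% of its change in bond order. At the transition state, C7-N9 is less advanced than C7-N2. The two forming and breaking bonds have made 52% of their change in bond order on average at the transition state, with a synchronicity of 0.82 at the transition state. Along the path the bonds change in one stage. As to the position along the path, the blind forecast that the transition state would be central holds: the saddle point is central.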